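Two bonds have to form in `O=C(C(F)(F)F)[C:3]#[N+:8][S-:1].CO[C@@H](C)[CH:4]=[O:7]>>CO[C@@H](C)[C@H:4]1[C:3](C(=O)C(F)(F)F)=[N:8][S:1][O:7]1`: C3-C4 and S1-O7. No bond breaks outright. C4-O7 drops to a single bond. C3-N8 drops to a double bond. S1 starts with a formal negative charge and N8 with a formal positive one, and the product carries neither charge. The carbonyl group with its trifluoromethyl group stays on C3. The product `CO[C@@H](C)[C@@H]1OSN=C1C(=O)C(F)(F)F` has a five-membered ring.

As drawn, from left to right, this step is a 1,3-dipolar cycloaddition of a nitrile sulfide to a carbonyl group. This way round is computed here as a rival to the other one; whether partners of these two kinds take it in an experiment is not said here.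

Now I write down what I want to know. How high is the saddle point of this one step? What becomes of that number when I change the kind of energy? What becomes of it when I keep the structures and change the level? What does a continuum medium do to it? I take these one at a time.

I fix my convention now: the level is ωB97M-V/def2-TZVP//B3LYP-D3(BJ)/def2-SVP in the gas phase and the energies are given in electronic energy, unless something else is named; a barrier is counted from the separated molecules. My starting point is a barrier in electronic energy above the separated molecules at ωB97M-V/def2-TZVP//B3LYP-D3(BJ)/def2-SVP in the gas phase that comes to 9.7 kcal/mol.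

Next I walk through the kinds of energy. Zero-point energy comes in, and I note a barrier in electronic energy with zero-point energy above the separated molecules at ωB97M-V/def2-TZVP//B3LYP-D3(BJ)/def2-SVP in the gas phase that comes to 11.1 kcal/mol. The enthalpy of activation is the heat content of the saddle point minus that of the separated molecules, with the vibrational and thermal terms counted in. The saddle point has a barrier in enthalpy above the separated molecules at ωB97M-V/def2-TZVP//B3LYP-D3(BJ)/def2-SVP in the gas phase that comes to 10.3 kcal/mol. Free energy is next, and I note a barrier in free energy (harmonic, 1 atm) above the separated molecules at ωB97M-V/def2-TZVP//B3LYP-D3(BJ)/def2-SVP in the gas phase that comes to 26.3 kcal/mol. I swap the treatment of the low modes and get a barrier in free energy (low modes after Grimme, 1 atm) above the separated molecules at ωB97M-V/def2-TZVP//B3LYP-D3(BJ)/def2-SVP in the gas phase that comes to 26.2 kcal/mol.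

Then I change the standard state. The harmonic treatment now brings a barrier in free energy (harmonic, 1 M) above the separated molecules at ωB97M-V/def2-TZVP//B3LYP-D3(BJ)/def2-SVP in the gas phase that comes to 24.4 kcal/mol. With the low modes treated the other way, I have a barrier in free energy (low modes after Grimme, 1 M) above the separated molecules at ωB97M-V/def2-TZVP//B3LYP-D3(BJ)/def2-SVP in the gas phase that comes to 24.3 kcal/mol.

Now I hold the geometries still and swap only the method. Keeping the structures of the saddle point and of the minima on both sides as B3LYP-D3(BJ)/def2-SVP gave them, the barrier in electronic energy above the separated molecules in the gas phase is 6.3 kcal/mol at B3LYP-D3(BJ)/def2-SVP, 5.1 kcal/mol at PBE0-D3(BJ)/def2-SVP, 13.8 kcal/mol at ωB97X-D/def2-TZVP and 9.7 kcal/mol at ωB97M-V/def2-TZVP. I measure two of these against the level that made the geometries. Going from B3LYP-D3(BJ)/def2-SVP to PBE0-D3(BJ)/def2-SVP//B3LYP-D3(BJ)/def2-SVP, in electronic energy in the gas phase, lowers the barrier, counted from the separated molecules, by 1.2 kcal/mol. Going from B3LYP-D3(BJ)/def2-SVP to ωB97X-D/def2-TZVP//B3LYP-D3(BJ)/def2-SVP, in electronic energy in the gas phase, raises the barrier, counted from the separated molecules, by 7.5 kcal/mol.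

The continuum media come last, one shift each. I begin with this one: going from the gas phase to a conductor-like polarizable continuum model of acetonitrile at B3LYP-D3(BJ)/def2-SVP, in electronic energy, raises the barrier, counted from the separated molecules, by 1.9 kcal/mol. I change the model: going from the gas phase to the SMD (solvation model based on density) continuum model of acetonitrile at B3LYP-D3(BJ)/def2-SVP, in electronic energy, raises the barrier, counted from the separated molecules, by 2.1 kcal/mol. I change the solvent too: going from the gas phase to the SMD (solvation model based on density) continuum model of toluene at B3LYP-D3(BJ)/def2-SVP, in electronic energy, raises the barrier, counted from the separated molecules, by 1.7 kcal/mol.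

That leaves where the step leads. I note a reaction energy in electronic energy between the minima at the two ends of the path at B3LYP-D3(BJ)/def2-SVP in the gas phase that comes to -11.9 kcal/mol. I close on a reaction energy in electronic energy between the minima at the two ends of the path at ωB97M-V/def2-TZVP//B3LYP-D3(BJ)/def2-SVP in the gas phase that comes to -27.8 kcal/mol.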